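Let us begin with what the forecaster could see, and what not. It had the drawn structures, the list of bonds that change, and the question. It had no energy, no length and no bond order from any calculation. So we put ourselves in the same position for a moment and draw the reactant on the board: `[H]/N=[C:3](N)/[C:9](C)=[N:1]\[C:5](C)=O`.

We read it off slowly. C3 is the amidine carbon, with an imine nitrogen and an amino group on it. C3 is joined to C9, which bears a methyl group and is doubly bonded to N1. N1 in turn carries C5, the carbon of an acetyl group. On the product side we have `[H]/N=[C:3](\N)[C:5](C)=O` and `C[C:9]#[N:1]`. The acetyl group moves from nitrogen to carbon, and a nitrile leaves. In terms of bonds, C5-C3 forms, C3-C9 breaks and C5-N1 breaks. The four reacting atoms C3, C9, N1 and C5 close up into a ring of four atoms at the transition state.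

Now the forecast. The forecaster reasoned that cutting two sigma bonds in a four-centre arrangement with poor overlap should be costly. It thought that the acetyl carbon would have to be approached from an awkward direction. Against this, the forecaster mistakenly argued that the amino lone pair could push electron density toward C3 and make it a better nucleophile toward the carbonyl carbon, whereas in an amidine that donation makes the imine nitrogen the nucleophilic site. It expected the departing nitrile, as a stable fragment, to ease the cleavage of the bond between C3 and C9. The forecaster thought that the carbonyl group would weaken the bond between C5 and N1 as well, probably wrongly, since conjugation with a carbonyl group normally strengthens such a bond. On balance it expected a barrier above that of ordinary addition steps, yet softened by these supposed helpers.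

On geometry, the forecaster pictured both breaking bonds as stretched but still partly held. It expected the carbon-carbon bond to be the longer of the two, since C3 should be stabilised by the amidine while the nitrile takes shape. The acyl carbon was thought to remain partly bound to nitrogen while the new bond would be only partly made. With making and breaking roughly in balance, the forecaster concluded that the transition state should be central.

We turn to the optimised structures, geometry before energy. We start with the carbon-carbon bond that is given up. The reactant minimum has C3-C9 at 1.52 Å at the reactant end of the path, and the saddle point has C3-C9 at 2.06 Å at the transition state. The forecast of 1.95 Å for C3-C9 was 0.11 Å too short, which counts as a hit.

Next is the bond from the acetyl carbon to nitrogen. It starts as C5-N1 at 1.38 Å at the reactant end of the path, and at the saddle point we find C5-N1 at 1.72 Å at the transition state. For this second distance, the forecast of 1.75 Å for C5-N1 was 0.03 Å too long, which counts as a hit.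

The new bond completes the ring: the calculation has C5-C3 at 1.95 Å, and in the product it settles as C5-C3 at 1.53 Å at the product end of the path.

How high does all this sit? A word on conventions: the level is M06-2X/def2-TZVP//B3LYP-D3(BJ)/def2-SVP in the gas phase and the energies are given in electronic energy, unless something else is named; a barrier is counted from the minimum at the reactant end of the path. With the conventions fixed we can write the height on the board, namely a barrier of 79.1 kcal/mol in electronic energy above the minimum at the reactant end of the path at M06-2X/def2-TZVP//B3LYP-D3(BJ)/def2-SVP in the gas phase. As to the height, the blind forecast of 36.0 kcal/mol for the barrier in electronic energy above the minimum at the reactant end of the path at M06-2X/def2-TZVP//B3LYP-D3(BJ)/def2-SVP in the gas phase was 43.1 kcal/mol too low.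

What remains is how far along the saddle point lies, and for that we need bond orders. Here by bond order is meant the Wiberg bond order in the IAO basis, by charge the IAO charge, at B3LYP-D3(BJ)/def2-SVP. Bond by bond, C3-C9 has covered 69% of the way to its product bond order at the transition state, and C5-N1 has covered 53% of the way to its product bond order. For the forming bond, C5-C3 has covered 46% of the way to its product bond order. Over the set, the three forming and breaking bonds have made 56% of their change in bond order on average. On where the saddle point lies: the blind forecast that the transition state would be central holds: this is a central transition state.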